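The cyclopropyl member: `C[C:3](C)=[CH:7][CH2:8][O:2][S@:5](=O)C1CC1>>C[C:3](C)([CH:7]=[CH2:8])[S:5](=O)(C1CC1)=[O:2]`. The methyl member: `C[C:3](C)=[CH:7][CH2:8][O:2][S@@:5](C)=O>>C[C:3](C)([CH:7]=[CH2:8])[S:5](C)(=O)=[O:2]`. Taken from left to right as drawn, each of the two reactions is a [2,3] rearrangement of an allyl sulfinate to an allyl sulfone.

One swap separates the two: the cyclopropyl member has a cyclopropyl ring on S5 where the methyl member has a methyl group. Left-hand side, both members: an allyl sulfinate. S5 holds the varied group, one doubly bound oxygen and O2; O2 is joined to the methylene carbon C8, C8 to C7, and C7 is double-bonded to C3, which bears two methyl groups. Right-hand side, both members: an allyl sulfone. S5 holds the varied group and two doubly bound oxygens, one of them O2, and is joined to C3, now a quaternary carbon; C7 and C8 make up a terminal vinyl group on C3.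

New on the right: the C3-S5 bond forms, C7-C8 rises to a double bond, and O2-S5 rises to a double bond. Gone from the left: C8-O2 breaks, and C3-C7 drops to a single bond. Position of the swap, for later: the varied group is bound directly to S5 on both sides, and S5 is one of the atoms whose bonds change.

Reaction energies are ranked with their signs, the more negative being the lower, and not ranked at 1.0 kcal/mol or less apart; at neither level is a structure relaxed again: reactants and products stand as optimised at B3LYP-D3(BJ)/def2-SVP; gas phase and electronic energy are common to the four reaction energies; either member's reaction energy is a difference between the reactant and the product, each at its lowest located minimum: right-hand side less left-hand side.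

For the reaction energy at B3LYP-D3(BJ)/def2-SVP the calculation returns 1.3 kcal/mol for the cyclopropyl member and 3.6 kcal/mol for the methyl member, so that the cyclopropyl member lies 2.3 kcal/mol lower.

The cyclopropyl member has a reaction energy of -12.0 kcal/mol at ωB97M-V/def2-TZVP, the methyl member one of -10.8 kcal/mol; the two differ by 1.2 kcal/mol, with the cyclopropyl member the lower.

The methyl member's reaction energy less the cyclopropyl member's equals the energy of an exchange on paper, in which the methyl member's reaction runs forwards and the cyclopropyl member's backwards.

As the level changes, the cyclopropyl member's reaction energy shifts by -13.3 kcal/mol, the methyl member's by -14.4 kcal/mol; the difference reads +2.3 kcal/mol at B3LYP-D3(BJ)/def2-SVP and +1.2 kcal/mol at ωB97M-V/def2-TZVP and so changes by 1.1 kcal/mol.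

The count for this class covers 98 pairs built from 66 reactions: signs aside, the median is 14.2 kcal/mol for a reaction energy's shift and 0.4 kcal/mol for a difference's change, and 0.6 kcal/mol bounds the change in eight pairs out of ten; a lower member can be named at B3LYP-D3(BJ)/def2-SVP in 62 pairs: at ωB97M-V/def2-TZVP the same member is lower in 54, the other in none, and the call is too close in 8; this pair is one of the pairs counted for the class.

For one more pair from the class, the difference at B3LYP-D3(BJ)/def2-SVP serves as the estimate at ωB97M-V/def2-TZVP, to within 0.6 kcal/mol eight times out of ten; the ranking is kept in 54 of 62 ranked pairs; single reaction energies are shifted at least twice as much, 14.2 kcal/mol against 0.4 kcal/mol in the median; the accuracy of either level is not what these counts test.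

Carried over unchanged, this pair's difference would be off by 1.1 kcal/mol, outside the 0.6 kcal/mol allowed; the cyclopropyl member stays the lower member, at B3LYP-D3(BJ)/def2-SVP and at ωB97M-V/def2-TZVP.

How often such an estimate holds was counted on some computed cases of the class; for further cases it may hold less often.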